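On seeing the two structures the forecaster thought that the two new bonds would form very unequally. As drawn, from left to right, this step is a [2+2] cycloaddition of a ketene with a carbonyl compound to a beta-lactone. Which molecule brings which atoms? Partner A is `O=[C:2]=[CH:9]Br`, which bears C2 and C9, and partner B is `[O:3]=[CH:6]C(F)F`, which bears O3 and C6. C9 carries the bromine, and C6 carries the difluoromethyl group. Two bonds must form, C9-C6 and C2-O3. C9-C2 drops to a single bond in the drawn product. C6-O3 drops to a single bond as well. The product holds a four-membered ring.

What decides how such a ring closes, and what would have to be known to say so? The forecaster reasoned that O3 would bring its lone pairs to C2 as the electrophilic site of the ketene. It reasoned that the electrons of the ketene double bond would shift toward C9 as that oxygen approached. The carbon-oxygen bond was thought to lead for these reasons. C9-C6 should close much later, once the oxygen had committed. The forecaster then weighed the substituents. The bromine on C9 was thought to make C2 more electrophilic and so to help the leading bond. The difluoromethyl group on C6 should make O3 less nucleophilic and work against that bond, though it should also make C6 a better electrophile. The forecaster concluded that these effects would partly cancel, and it put a firm figure on the barrier.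

The forecaster expected C2-O3 to be short at the transition state and C9-C6 to be still long. The forecaster pictured a ketene that would be appreciably bent and an aldehyde that would be less changed. The forecaster judged that one bond ahead and the other behind would make a central transition state overall.

All of that came from drawings, so each claim now needs a number. What shape does the path have between the two ends? The path runs in one stage. Energies cannot be compared until their footing is clear: unless something else is named, an energy here is an electronic energy at B3LYP-D3(BJ)/def2-SVP in the gas phase, and a barrier is counted from the separated molecules. What does the whole step release? Across it the calculation places a reaction energy in electronic energy between the separate, relaxed molecules of the two sides at B3LYP-D3(BJ)/def2-SVP in the gas phase that comes to -40.4 kcal/mol.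

The climb is the harder question, and it has parts. Which partner pays the heavier price to reach the saddle point? The electronic distortion energy of partner B at B3LYP-D3(BJ)/def2-SVP in the gas phase, 7.9 kcal/mol, is smaller than that of partner A, 13.9 kcal/mol. And what does the full balance come to, once the contact between the bent partners is counted? The 13.9 kcal/mol of electronic energy to distort partner A, the 7.9 kcal/mol of electronic energy to distort partner B and the electronic interaction energy of -8.6 kcal/mol between them add up to the barrier of 13.2 kcal/mol in electronic energy above the separated molecules at B3LYP-D3(BJ)/def2-SVP in the gas phase. The blind forecast of 29.0 kcal/mol for the barrier in electronic energy above the separated molecules at B3LYP-D3(BJ)/def2-SVP in the gas phase lies 15.8 kcal/mol over the calculated value.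

Which pair of frontier orbitals stands closer? The gap from the HOMO of partner A to the LUMO of partner B, 4.6 eV, is smaller than the gap from the HOMO of partner B to the LUMO of partner A, 5.6 eV. Before charges and bonds can be graded, one more definition is needed: by bond order is meant the Wiberg bond order in the IAO basis, by charge the IAO charge. In which direction has charge moved by the saddle point? Partner A has given up 0.13 e of charge at the transition state, and partner B has taken up 0.13 e of charge at the transition state.

Now the geometry, one new bond at a time. How long is the carbon-carbon contact? The product supplies the yardstick, C9-C6 measuring 1.54 Å at the product end of the path, and the optimised saddle point has C9-C6 measuring 2.12 Å at the transition state. The forecast of 2.40 Å for C9-C6 is 0.28 Å longer than the calculated value. And the carbon-oxygen contact? Its yardstick is C2-O3 measuring 1.38 Å at the product end of the path, and the saddle point has C2-O3 measuring 2.01 Å at the transition state. The forecast of 1.80 Å for C2-O3 is 0.21 Å shorter than the calculated value.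

Lengths alone leave open how much bonding has been exchanged, so the last question concerns all four changing bonds. What remains of the two bonds drawn double? The saddle point retains C9-C2 with a bond order of 1.35 and C6-O3 with a bond order of 1.46. How far have the new ones come? C9-C6 stands at 35% of its change in bond order, and C2-O3 stands at 27% of its change in bond order. By this measure the blind forecast that C2-O3 would lead, with C9-C6 far behind, does not hold. On average the two forming bonds stand at 31% of their change in bond order. The blind forecast that the transition state would be central does not hold: this is an early transition state.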